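`COC(=O)[c:2]1o[cH:5][cH:7][cH:4]1.N#Cc1cccc([CH:6]=[O:9])c1`

One partner is a furan whose ring oxygen joins C2 and C5: C2 carries the ester group and C5 carries a hydrogen. The other partner is an aldehyde, with C6 double-bonded to O9 and attached to a benzene ring that has a cyano group in the meta position. The reaction as drawn is `COC(=O)[c:2]1o[cH:5][cH:7][cH:4]1.N#Cc1cccc([CH:6]=[O:9])c1>>COC(=O)[C@@:2]12O[C@@H:5]([CH:7]=[CH:4]1)[O:9][C@H:6]2c1cccc(C#N)c1`. As drawn, from left to right, this step is a hetero-Diels-Alder reaction of a diene with a heterodienophile. Two bonds form, C2-C6 and C5-O9. C4-C7 rises to a double bond, while C2-C4, C7-C5 and C6-O9 each drop to a single bond.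

The forecaster reasoned that the furan would have to give up its aromatic stabilization. It argued that the ester group on C2 would pull electron density from the ring. It thought that the aldehyde would lose its conjugation with the benzene ring. The forecaster expected a slow step from these costs. It judged that the new sigma bonds should nearly cancel those losses, and that the product should end slightly below the reactants.

To put figures on this step, energies are given in electronic energy at ωB97M-V/def2-TZVP//B3LYP-D3(BJ)/def2-SVP in the gas phase and a barrier is counted from the separated molecules, unless something else is named. In the calculation the endo transition state, with a ring of six reacting atoms, has a barrier that comes to 23.4 kcal/mol above the separated molecules, in electronic energy at ωB97M-V/def2-TZVP//B3LYP-D3(BJ)/def2-SVP in the gas phase. The blind forecast of 32.0 kcal/mol for the barrier in electronic energy above the separated molecules at ωB97M-V/def2-TZVP//B3LYP-D3(BJ)/def2-SVP in the gas phase was 8.6 kcal/mol too high.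

The same saddle point also has a barrier that comes to 32.2 kcal/mol above the complex of the two partners, in electronic energy at ωB97M-V/def2-TZVP//B3LYP-D3(BJ)/def2-SVP in the gas phase. Counted from the complex of the two partners the barrier in electronic energy at B3LYP-D3(BJ)/def2-SVP in the gas phase is 11.6 kcal/mol higher than counted from the separated molecules. One caution: in a basis of this size each partner borrows the other's basis functions once the two are close, which lowers the complex and the transition state by a few kcal/mol against the separated molecules (basis-set superposition).

Next the structures stay fixed and the method changes. Across the methods, one set of structures, the saddle point and the minima on both sides as optimised at B3LYP-D3(BJ)/def2-SVP, gives a barrier in electronic energy above the separated molecules in the gas phase of 23.4 kcal/mol at B3LYP-D3(BJ)/def2-SVP, 32.2 kcal/mol at B3LYP/6-31G(d), 19.0 kcal/mol at PBE0-D3(BJ)/def2-SVP, 21.8 kcal/mol at PBE0-D3(BJ)/def2-TZVP and 23.4 kcal/mol at ωB97M-V/def2-TZVP. Taken singly, set against B3LYP-D3(BJ)/def2-SVP, B3LYP/6-31G(d)//B3LYP-D3(BJ)/def2-SVP raises the barrier, counted from the separated molecules, by 8.8 kcal/mol; both barriers are in electronic energy in the gas phase. In the same comparison, set against B3LYP-D3(BJ)/def2-SVP, PBE0-D3(BJ)/def2-SVP//B3LYP-D3(BJ)/def2-SVP lowers the barrier, counted from the separated molecules, by 4.4 kcal/mol; both barriers are in electronic energy in the gas phase. Likewise, set against B3LYP-D3(BJ)/def2-SVP, PBE0-D3(BJ)/def2-TZVP//B3LYP-D3(BJ)/def2-SVP lowers the barrier, counted from the separated molecules, by 1.6 kcal/mol; both barriers are in electronic energy in the gas phase.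

The continuum media come last. Going from the gas phase to a conductor-like polarizable continuum model of acetonitrile at B3LYP-D3(BJ)/def2-SVP, in electronic energy, raises the barrier, counted from the separated molecules, by 1.5 kcal/mol. Similarly, going from the gas phase to the SMD (solvation model based on density) continuum model of acetonitrile at B3LYP-D3(BJ)/def2-SVP, in electronic energy, raises the barrier, counted from the separated molecules, by 1.2 kcal/mol. Going from the gas phase to a conductor-like polarizable continuum model of toluene at B3LYP-D3(BJ)/def2-SVP, in electronic energy, moves the barrier, counted from the separated molecules, by 0.8 kcal/mol: the two values count as about the same. The second model of that solvent follows: going from the gas phase to the SMD (solvation model based on density) continuum model of toluene at B3LYP-D3(BJ)/def2-SVP, in electronic energy, raises the barrier, counted from the separated molecules, by 1.3 kcal/mol.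

The step ends at the bridged product. The path has a 14.6 kcal/mol reaction energy between the minima at the two ends of the path, in electronic energy at ωB97M-V/def2-TZVP//B3LYP-D3(BJ)/def2-SVP in the gas phase. It also has a 23.5 kcal/mol reaction energy between the minima at the two ends of the path, in electronic energy at B3LYP-D3(BJ)/def2-SVP in the gas phase. The separated species show a 5.6 kcal/mol reaction energy between the separate, relaxed molecules of the two sides, in electronic energy at ωB97M-V/def2-TZVP//B3LYP-D3(BJ)/def2-SVP in the gas phase. The blind forecast of -2.0 kcal/mol for the reaction energy in electronic energy between the separate, relaxed molecules of the two sides at ωB97M-V/def2-TZVP//B3LYP-D3(BJ)/def2-SVP in the gas phase was 7.6 kcal/mol too low.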